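Exam question: for the step `COC(OC)/[CH:2]=[CH:6]/[CH2:9][O:7][C:8](C(F)(F)F)=[NH:3]>>COC(OC)[C@H:2]([CH:6]=[CH2:9])[NH:3][C:8](C(F)(F)F)=[O:7]`, how high is the barrier, how long are N3-C2 and O7-C9 at the transition state, and what does that transition state look like?

On seeing the structures, the forecaster reasoned that an amide should be far more stable than an imidate. It concluded that the step should be strongly exothermic.

The step drawn here, read from left to right, is a [3,3]-sigmatropic rearrangement of an allylic imidate to an amide (the Overman type).

The drawn structures give the atoms to follow. In the reactant, O7 is joined to C8 and to C9. C8 carries the trifluoromethyl group and a double bond to N3. C9 is a methylene end joined to C6, C6 is double-bonded to C2, and C2 carries the carbon with the two methoxy groups. On the way to the product, N3-C2 forms and O7-C9 breaks. In the same step, C8-O7 rises to a double bond and C9-C6 rises to a double bond, while N3-C8 drops to a single bond and C6-C2 drops to a single bond.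

The forecaster reasoned that the trifluoromethyl group should make the imidate carbon electron-poor. It argued that this should weaken O7-C9 toward heterolysis-like stretching. With so strongly exothermic a step, the transition state should be early, with the breaking bond only moderately stretched and the forming bond still long. The forecaster thought that the acetal carbon on C2 would disfavour positive charge at C2 and would push N3-C2 out a little. The forecaster reasoned that a step of this kind would need heating, and that the trifluoromethyl group would lower that requirement against less electron-poor analogues. The forecaster concluded that the barrier would reflect both, that each of the two bonds would have a length to match, and that the transition state would be early.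

Now to the calculation, bond by bond. The breaking bond goes from an O7-C9 distance of 1.45 Å at the reactant end of the path to an O7-C9 distance of 1.99 Å at the transition state. The forecast of 1.95 Å for O7-C9 was 0.04 Å too short, which counts as a hit. The forming bond, headed for an N3-C2 distance of 1.46 Å at the product end of the path, stands at an N3-C2 distance of 2.21 Å at the transition state. The forecast of 2.15 Å for N3-C2 was 0.06 Å too short, which counts as a hit.

The reacting atoms form a ring of six atoms at the transition state, and in the calculation they lie roughly as in the chair form of cyclohexane, not as in its boat form. The path runs in one stage.

The electronic side of the step comes next. Charges are IAO charges and bond orders are Wiberg bond orders in the IAO basis, at B3LYP-D3(BJ)/def2-SVP. On N3 the calculation has a charge of -0.48 e on N3 at the reactant end of the path and then a charge of -0.45 e on N3 at the transition state. On C9 it has a charge of -0.05 e on C9 at the reactant end of the path and then a charge of -0.10 e on C9 at the transition state.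

The two bonds of the question carry a bond order of 0.29 for N3-C2 and a bond order of 0.37 for O7-C9. Around the ring stand a bond order of 1.38 for C8-O7 and a bond order of 1.42 for C9-C6. Next to these come a bond order of 1.55 for N3-C8 and a bond order of 1.49 for C6-C2.

How far has each of the two bonds travelled? N3-C2 stands at 30% of its change in bond order, and O7-C9 stands at 59% of its change in bond order. On average the two forming and breaking bonds stand at 44% of their change in bond order, with a synchronicity of 0.67 at the transition state. O7-C9 is further along than N3-C2 at the transition state. The blind forecast that the transition state would be early does not hold: this is a central transition state.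

The energies remain. For them, energies are given in free energy (low modes after Grimme, 1 M) at B3LYP-D3(BJ)/def2-TZVP//B3LYP-D3(BJ)/def2-SVP in the gas phase and a barrier is counted from the reactant at its lowest located minimum, unless something else is named. The balance of the whole step comes to a -18.8 kcal/mol reaction energy at B3LYP-D3(BJ)/def2-TZVP//B3LYP-D3(BJ)/def2-SVP in the gas phase, in free energy (low modes after Grimme, 1 M), between the reactant and the product, each at its lowest located minimum.

How far does a surrounding medium move the barrier? At B3LYP-D3(BJ)/def2-SVP, in electronic energy, the SMD (solvation model based on density) continuum model of acetonitrile in place of the gas phase lowers the barrier, counted from the reactant at its lowest located minimum, by 1.2 kcal/mol. At B3LYP-D3(BJ)/def2-SVP, in electronic energy, a conductor-like polarizable continuum model of toluene in place of the gas phase moves the barrier, counted from the reactant at its lowest located minimum, by 0.5 kcal/mol: the two values count as about the same. At B3LYP-D3(BJ)/def2-SVP, in electronic energy, the SMD (solvation model based on density) continuum model of toluene in place of the gas phase moves the barrier, counted from the reactant at its lowest located minimum, by 0.6 kcal/mol: the two values count as about the same.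

And how high is the barrier across the levels tried? Keeping the structures of the saddle point and of the minima on both sides as B3LYP-D3(BJ)/def2-SVP gave them, the barrier in free energy (low modes after Grimme, 1 M) above the reactant at its lowest located minimum in the gas phase is 28.5 kcal/mol at B3LYP-D3(BJ)/def2-SVP, 35.1 kcal/mol at M06-2X/6-31G(d), 32.7 kcal/mol at PBE0-D3(BJ)/def2-TZVP, 35.1 kcal/mol at ωB97X-D/def2-SVP and 29.1 kcal/mol at B3LYP-D3(BJ)/def2-TZVP. The blind forecast of 27.0 kcal/mol for the barrier in free energy (low modes after Grimme, 1 M) above the reactant at its lowest located minimum at B3LYP-D3(BJ)/def2-TZVP//B3LYP-D3(BJ)/def2-SVP in the gas phase was 2.1 kcal/mol too low.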